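Let us put the step on the board: `CCC(=O)[N-:7][N+:1](C)=[CH2:2].CO[C:5]#[CH:6]>>CCC(=O)[N:7]1[N:1](C)[CH2:2][C:5](OC)=[CH:6]1`. C2-C5 and N7-C6 are the two bonds we have to make, and nothing breaks outright. C2-N1 drops to a single bond, and C5-C6 goes from a triple bond to a double bond as drawn. As drawn, from left to right, this step is a 1,3-dipolar cycloaddition of an azomethine imine to an alkyne. For the names on the board, partner A is `[CH2:2]=[N+:1](C)[N-:7]C(=O)CC`, which bears N1, C2 and N7, and partner B is `[CH:6]#[C:5]OC`, which bears C5 and C6.

Now let us look at what sits on the reacting atoms. N7 has the formal negative charge and carries the propanoyl group. N1 has the formal positive charge and carries a methyl group, and C2 is a methylene end. On partner B, C5 bears the methoxy group and C6 bears a hydrogen. C2 joins C5 and N7 joins C6, so the methoxy group ends up on the ring carbon next to C2. The product, `CCC(=O)N1C=C(OC)CN1C`, holds a five-membered ring.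

The drawing leaves several things open, and we need one convention to discuss them: the bond orders are of Wiberg's kind, in the IAO basis and the charges are IAO charges, at B3LYP-D3(BJ)/def2-SVP. How long are the two new bonds at the saddle point? How much of their bond order is in place there? Which partner gives electrons? How high is the climb, and where does the step end?

We start with the saddle point itself. The calculation locates it with a single imaginary frequency of 332i cm-1, and the path has a single stage. The optimised structure has 2.22 Å for C2-C5 and 2.41 Å for N7-C6 at the transition state. The ring at the other end has C2-C5 measuring 1.51 Å at the product end of the path and N7-C6 measuring 1.41 Å.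

Next we turn to the bond orders at the same point. The structure carries a C2-C5 bond order of 0.28 at the transition state and an N7-C6 bond order of 0.21. Within the partners themselves, we find a C2-N1 bond order of 1.44 and a C5-C6 bond order of 2.46. How far has each new bond come? C2-C5 has made 28% of its change in bond order, and N7-C6 has made 18% of its change in bond order. The two forming bonds have made 23% of their change in bond order on average. Where does that place the saddle point between the two ends? This is an early transition state.

What does the imaginary mode do with the new bonds? Of the stretching of the two forming bonds in the imaginary mode, C2-C5 makes up 83%.

Now for the electrons. Partner A has given up 0.05 e of charge at the transition state, and partner B has taken up 0.05 e of charge at the transition state. The drawn negative end of partner A carries -0.40 e on N7 at the reactant end of the path and -0.32 e on N7 at the transition state.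

That leaves the energies. What follows is electronic energy at ωB97M-V/def2-TZVP on geometries from B3LYP-D3(BJ)/def2-SVP in the gas phase, with each barrier counted from the complex of the two partners, wherever nothing else is named. For the climb, the calculation gives a barrier of 14.5 kcal/mol in electronic energy above the complex of the two partners at ωB97M-V/def2-TZVP//B3LYP-D3(BJ)/def2-SVP in the gas phase. Across the whole step, we arrive at a -66.4 kcal/mol reaction energy in electronic energy between the minima at the two ends of the path at ωB97M-V/def2-TZVP//B3LYP-D3(BJ)/def2-SVP in the gas phase.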